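Notes on one substitution. The small partner is `[O-:2][N+:9]#[C:6]Cl` in the chloro member and `[CH:6]#[N+:9][O-:2]` in the hydrogen member, and both add to the same ring compound, `CO[C:8]1=[CH:3]C(=O)CCC1`. The group that varies sits directly on C6, and C6 is a reacting atom: it gains a bond to C8. C8 carries the methoxy group and is joined in the six-membered ring to C3. C3 carries one hydrogen and stands next to the ring carbonyl. Two bonds form, C6-C8 and O2-C3, and C8-C3 drops to a single bond. C6-N9 is drawn triple in the reactant and double in the product. A new five-membered ring closes onto the six-membered one, with chlorine or hydrogen staying on C6.

From these structures the forecaster reasoned that chlorine should draw electron density from C6 and help the C6-C8 bond along. It expected the hydrogen on C6 to let the partner bend at almost no cost. It mistakenly held that chlorine would stiffen the partner through its lone pairs and add to the cost of bending, though chlorine in fact makes a nitrile oxide easier to bend at carbon. C8 would end up fully substituted, and the forecaster expected chlorine on C6 to add repulsion against the methoxy group there. The forecaster judged that these penalties would outweigh the electronic help. It concluded that the hydrogen member should have the lower barrier, and it guessed at the size of the gap.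

Unless something else is named, an energy here is an electronic energy at ωB97M-V/def2-TZVP on geometries from B3LYP-D3(BJ)/def2-SVP in the gas phase, and a barrier is counted from the separated molecules. The blind forecast that the hydrogen member would have the lower barrier does not hold: the barrier in electronic energy above the separated molecules at ωB97M-V/def2-TZVP//B3LYP-D3(BJ)/def2-SVP in the gas phase for the hydrogen member, 23.8 kcal/mol, is higher than that for the chloro member, 16.3 kcal/mol. On the gap itself, the blind forecast of 1.5 kcal/mol for the gap by which the hydrogen member would lie below the other, both barriers taken in electronic energy above the separated molecules at ωB97M-V/def2-TZVP//B3LYP-D3(BJ)/def2-SVP in the gas phase, came out 9.0 kcal/mol too large. With chlorine in place of hydrogen on C6, the barrier in electronic energy above the separated molecules at ωB97M-V/def2-TZVP//B3LYP-D3(BJ)/def2-SVP in the gas phase of the chloro member lies 7.5 kcal/mol below that of the hydrogen member.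

Now each transition state, bond by bond. Bond orders are Wiberg bond orders in the IAO basis, at B3LYP-D3(BJ)/def2-SVP. In both members the reacting atoms form a ring of five atoms there. The bond to ask about is C6-C8, on the very carbon that carries the changed group. The share of its change in bond order that C6-C8 has made at the transition state of the chloro member, 33%, is smaller than that at the transition state of the hydrogen member, 42%. At the transition state of the hydrogen member, C6-C8 is further along than O2-C3. The other forming bond is O2-C3, at the oxygen end of the partner. The two members are about the same in the mean share of their change in bond order that the two forming bonds have made and the share of its change in bond order that O2-C3 has made, all at the transition state.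

As to how evenly the two new bonds develop, the synchronicity at the transition state of the hydrogen member, 0.75, is smaller than that at the transition state of the chloro member, 0.84. For the position on the path, the transition state is early in both members. At the end of the step, with the ring closed, the reaction energy in electronic energy between the separate, relaxed molecules of the two sides at ωB97M-V/def2-TZVP//B3LYP-D3(BJ)/def2-SVP in the gas phase for the hydrogen member, -32.6 kcal/mol, is higher than that for the chloro member, -45.1 kcal/mol. Back to the two barriers, the barrier in electronic energy above the separated molecules at B3LYP-D3(BJ)/def2-SVP in the gas phase for the chloro member, 10.4 kcal/mol, is lower than that for the hydrogen member, 18.7 kcal/mol.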